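The bonds to be made in `C=CC[N+:4](=[CH2:1])[O-:8].COC(=O)O[CH:9]=[CH2:5]>>C=CC[N:4]1[CH2:1][CH2:5][C@H:9](OC(=O)OC)[O:8]1` are C1-C5 and O8-C9. As drawn, from left to right, this step is a 1,3-dipolar cycloaddition of a nitrone to an alkene. The nitrone on the left carries a formal positive charge on N4 and a formal negative charge on O8. N4 is double-bonded to the methylene carbon C1 and bears an allyl group besides O8. The partner is methyl vinyl carbonate: its alkene joins the methylene end C5 to C9, a carbon that bears one hydrogen and the oxygen of the methoxycarbonyloxy group. On the product side, C1-C5 is a new bond between the two methylene carbons, and O8-C9 is a new bond from the nitrone oxygen to the substituted alkene carbon. C1-N4 drops to a single bond, and C5-C9 drops to a single bond. The product is a neutral isoxazolidine, a saturated five-membered ring of N4, C1, C5, C9 and O8 in which nitrogen and oxygen are neighbours. C9 now bears two oxygens, O8 of the ring and the carbonate oxygen, and is drawn as a stereocentre with one defined configuration. A reaction energy is the difference between the separate, relaxed molecules of the two sides; both levels are run on one set of geometries, from B3LYP-D3(BJ)/def2-SVP; all energies are electronic energies in the gas phase. At B3LYP/def2-SVP this step's reaction energy is -31.5 kcal/mol; at B3LYP-D3(BJ)/def2-SVP it is -39.2 kcal/mol: a shift of -7.7 kcal/mol. In this class, with 482 steps counted, shifts run from -9.0 kcal/mol to -6.1 kcal/mol in eight cases of ten, with a median of -7.4 kcal/mol; this step is among those counted and lies inside that span. Given a further step of the class, take 7.4 kcal/mol off its reaction energy at B3LYP/def2-SVP to estimate the one at B3LYP-D3(BJ)/def2-SVP, give or take 1.6 kcal/mol, that span's farthest reach from its median; the margin is on the shift between the two levels alone, not on how accurate either level is. For this step the rule yields -31.5 kcal/mol less 7.4 kcal/mol, that is -38.9 kcal/mol; at B3LYP-D3(BJ)/def2-SVP the calculation gives -39.2 kcal/mol; the difference, 0.3 kcal/mol, is inside the margin.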